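Two bonds have to be made in `CS(=O)(=O)[N:4]=[N+:1]=[N-:5].CC(C)O[CH:3]=[CH2:9]>>CC(C)O[C@H:3]1[N:5]=[N:1][N:4](S(C)(=O)=O)[CH2:9]1`: N4-C9 and N5-C3. None is drawn as breaking, yet C9-C3 drops to a single bond and N4-N1 drops to a single bond. N1-N5 is drawn double on both sides. As drawn, from left to right, this step is a 1,3-dipolar cycloaddition of an azide to an alkene. Partner A is `CS(=O)(=O)[N:4]=[N+:1]=[N-:5]`, which bears N1, N4 and N5, and partner B is `[CH2:9]=[CH:3]OC(C)C`, which bears C3 and C9.

The sulfonyl group stands on N4, at one end of the nitrogen chain, and N1 sits in the middle, bonded to N4 and N5. C3 carries the isopropoxy oxygen, and C9 is the methylene end. The drawing fixes which atoms meet: N4, with its sulfonyl group, meets C9, and N5 meets C3, the carbon next to the oxygen. The drawn product holds a five-membered ring of C3, N5, N1, N4 and C9.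

Two questions stay open. Which partner supplies electrons to the other? And does one new bond wait for the other, or do they form in one event?

Start with the orbitals: which HOMO lies nearer the other partner's LUMO? The gap from the HOMO of partner A to the LUMO of partner B at B3LYP-D3(BJ)/def2-SVP, 9.1 eV, is larger than the gap from the HOMO of partner B to the LUMO of partner A at B3LYP-D3(BJ)/def2-SVP, 4.1 eV. Does charge move that way at the saddle point, and how much? The bond orders are of Wiberg's kind, in the IAO basis and the charges are IAO charges, at B3LYP-D3(BJ)/def2-SVP. Partner B has given up 0.20 e of charge at the transition state, and partner A has taken up 0.20 e of charge at the transition state. Where on partner B does this show? The calculation has C9 with a charge of -0.42 e at the reactant end of the path and C9 with a charge of -0.28 e at the transition state. Its neighbour appears as C3 with a charge of 0.07 e at the reactant end of the path and C3 with a charge of 0.07 e at the transition state.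

Now the geometry of the saddle point: how long are the new bonds there? The optimised structure has 2.09 Å for N4-C9 and 2.16 Å for N5-C3. The finished ring has an N4-C9 distance of 1.47 Å at the product end of the path and an N5-C3 distance of 1.50 Å.

How far has each bond come in electronic terms? The bond order of N4-C9 at the transition state, 0.36, and that of N5-C3, 0.35, are about the same. On average the two forming bonds stand at 37% of their change in bond order at the transition state, with a synchronicity of 1.00 at the transition state. The bonds that the partners bring with them show a bond order of 1.44 for C9-C3 at the transition state, a bond order of 1.31 for N4-N1 and a bond order of 2.10 for N1-N5. Where does this point lie between reactant and product? The transition state is early. And the second open question? The path runs in one stage, and along the path N4-C9 and N5-C3 change together.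

What remains is the energy. Unless something else is named, an energy here is an electronic energy at PBE0-D3(BJ)/def2-TZVP on geometries from B3LYP-D3(BJ)/def2-SVP in the gas phase and a barrier is counted from the complex of the two partners. How high is the climb? The calculation puts it at a 23.7 kcal/mol barrier above the complex of the two partners, in electronic energy at PBE0-D3(BJ)/def2-TZVP//B3LYP-D3(BJ)/def2-SVP in the gas phase. Where does the step end? The two ends of the path stand apart by a -21.0 kcal/mol reaction energy between the minima at the two ends of the path, in electronic energy at PBE0-D3(BJ)/def2-TZVP//B3LYP-D3(BJ)/def2-SVP in the gas phase.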